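As drawn, `C[C@@H:4](C#N)[NH:6][CH3:5]` has two carbon atoms joined through the amine nitrogen N6. One of them, C4, carries a methyl group, a cyano group and the hydrogen H4. The other, C5, is the carbon of the methyl group on nitrogen, and H5 is one of its three hydrogens. The whole step is `C[C@@H:4](C#N)[NH:6][CH3:5]>>C[C:4](=C=[N-])[NH:6][CH2+:5].[H][H]`. Two bonds to hydrogen break, C4-H4 and C5-H5, and one new bond forms, H5-H4, so that a hydrogen molecule leaves. What remains is drawn as `[CH2+:5][NH:6][C:4](C)=C=[N-]`, with a formal positive charge on C5 and a formal negative charge on the nitrogen of the former cyano group.

A forecast made from the structures alone is worth retelling ahead of any number. The forecaster reasoned that a charge-separated product with no surrounding medium to support it would be costly to reach. It reasoned that the saddle point should therefore look like the products and lie late on the path. The forecaster argued that two strong bonds from carbon to hydrogen are given up for one bond between hydrogens, and it expected a very high barrier for that reason. On the sequence, the forecaster thought that the lone pair on N6 could support a developing cation at C5, so that H5 should leave as a hydride. It expected C5-H5 to stretch ahead of C4-H4, with H4 released afterwards as a proton. The forecaster pictured a single saddle point, but it judged that the sequenced bond changes should count as two stages.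

Two conventions are needed for what comes next. On energies, unless something else is named, an energy here is an electronic energy at B3LYP-D3(BJ)/def2-SVP in the gas phase, and a barrier is counted from the minimum at the reactant end of the path. On electronic descriptors, charges are IAO charges and bond orders are Wiberg bond orders in the IAO basis.

The path can now be followed from the reactant end. The thing to look at near the start of the stretch is the separation of the two hydrogens set against the two bonds that still tie them to carbon: at 8% of the stretch of the path in which the bonds change the electronic energy at B3LYP-D3(BJ)/def2-SVP in the gas phase is 30.1 kcal/mol above the minimum at the reactant end of the path, with H5-H4 at 1.47 Å (bond order 0.08), C5-H5 at 1.26 Å (0.86), C4-H4 at 1.31 Å (0.78).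

Where does the top of the profile lie? In the calculation, the transition state comes at 43% of the stretch of the path in which the bonds change. Regarding that position, the blind forecast that the transition state would be late holds: judged by how far the bond changes have come, the transition state is late. The height found there is a barrier of 59.9 kcal/mol in electronic energy above the minimum at the reactant end of the path at B3LYP-D3(BJ)/def2-SVP in the gas phase, and a single-point energy on the same geometry gives a barrier of 69.5 kcal/mol in electronic energy above the minimum at the reactant end of the path at ωB97M-V/def2-TZVP//B3LYP-D3(BJ)/def2-SVP in the gas phase. The blind forecast of 90.0 kcal/mol for the barrier in electronic energy above the minimum at the reactant end of the path at B3LYP-D3(BJ)/def2-SVP in the gas phase was 30.1 kcal/mol too high.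

Beyond the saddle point the question is what still links the departing pair of hydrogens to the carbon skeleton. On the product side, at 74% of the stretch of the path in which the bonds change the electronic energy at B3LYP-D3(BJ)/def2-SVP in the gas phase is 54.0 kcal/mol above the minimum at the reactant end of the path, with H5-H4 at 0.79 Å (bond order 0.86), C5-H5 at 2.02 Å (0.11), C4-H4 at 2.01 Å (0.10).

There remains the question of whether the three bonds change one by one or as a group. The markers of progress answer it bond by bond: C4-H4 reaches half of its change at 32% of the stretch of the path in which the bonds change, C5-H5 reaches half of its change at 34% of that stretch, and H5-H4 reaches half of its change at 36% of that stretch. Now the sequence of the two breaking bonds: the blind forecast that C5-H5 would change before C4-H4 along the path does not hold: along the path C4-H4 and C5-H5 change together. For the new bond between the hydrogens, along the path C5-H5 and H5-H4 change together. As to the number of stages, the blind forecast that the path would run in two stages does not hold: along the path the bonds change in one stage.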